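The bonds to be made and broken are read off the drawing by their labels: `CC[CH2:2][C:1](C)(C)[N+:4](=[O:3])[O-:6]>>CC[CH:2]=[C:1](C)C.[N:4](=[O:3])[OH:6]`. As drawn, from left to right, this step is a five-centre loss of nitrous acid from a nitroalkane.

On the left stands one neutral molecule, a tertiary nitroalkane on a saturated carbon chain. C1 is the carbon that bears the nitro group, and it has no hydrogen: its four neighbours are two methyl groups, N4 and C2. C2 is a methylene carbon, with H2, a further hydrogen, an ethyl group and C1 on it. In the nitro group, N4 bears a formal plus charge, O6 a formal minus charge, and O3 is joined to N4 by a double bond.

Two bonds break and one forms. C1-N4 breaks, and the nitrogen leaves the carbon skeleton altogether. H2-C2 breaks, and H2 is taken up by the oxygen with the minus charge: H2-O6 forms. C2-C1 rises to a double bond. Of all the hydrogens in the molecule, H2 is the one that changes its partner; those on the methyl groups and the ethyl group, and the further one on C2, stay in place. N4-O3 is drawn double and N4-O6 is drawn single on both sides of the arrow.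

The right side has two molecules. One is a trisubstituted alkene, with the new double bond between C1, which now bears its two methyl groups, and C2, which bears the ethyl group and one hydrogen. The other is nitrous acid, uncharged, with a new hydroxyl group made of O6 and H2 on N4.

Both barriers count from the reactant at its lowest located minimum, at B3LYP-D3(BJ)/def2-SVP in the gas phase, with geometries and harmonic frequencies of that level; in this class one molecule passes through the saddle point. Vibrations keep half a quantum each even at absolute zero: the zero-point energy; its change on the way to the saddle point goes into the barrier. 43.1 kcal/mol in electronic energy, 37.7 kcal/mol with zero-point energy: a correction of -5.4 kcal/mol. Four in five of 37 counted reactions of the class show a correction from -5.4 kcal/mol to -4.9 kcal/mol, median -5.3 kcal/mol. A margin of 0.4 kcal/mol around the electronic barrier less 5.3 kcal/mol took in at least four in five of these reactions: keep it for a further reaction. Here: 43.1 kcal/mol less 5.3 kcal/mol leaves 37.8 kcal/mol, against 37.7 kcal/mol computed: 0.1 kcal/mol apart, inside the margin.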